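Three bonds have to be made or broken in `C[N+:9](C)([CH2:7][CH3:4])[CH-:2]c1ccc(F)cc1>>[CH2:4]=[CH2:7].C[N:9](C)[CH2:2]c1ccc(F)cc1`: H4-C2 forms, while H4-C4 and C7-N9 break. The step drawn here, read from left to right, is an alpha',beta elimination of a free ammonium ylide over five centres, the ylide carbon taking the beta hydrogen, giving an alkene and a tertiary amine. The reactant `[CH3:4][CH2:7][N+:9](C)(C)[CH-:2]c1ccc(F)cc1` is neutral overall but carries two formal charges on bonded atoms: N9 bears the positive charge and C2 the negative one. N9 has four carbon substituents: two methyl groups, the ethyl group through C7, and C2. Besides N9, C2 bears one hydrogen and a benzene ring with a fluorine para to C2. C7 is the methylene carbon of the ethyl group, bonded to N9, and C4 is its methyl end, with three hydrogens, H4 among them. The products are ethene `[CH2:4]=[CH2:7]`, in which C4-C7 rises to a double bond and C4 and C7 are methylene ends with two hydrogens each, and the amine `C[N:9](C)[CH2:2]c1ccc(F)cc1`. In this amine C2 is a methylene carbon with the former H4 as its new hydrogen, and N9 has three carbon substituents and no formal charge. On geometries from B3LYP-D3(BJ)/def2-SVP throughout: electronic energies in the gas phase, with barriers from the reactant at its lowest located minimum. The barrier of this step: 7.5 kcal/mol at B3LYP-D3(BJ)/def2-SVP; 17.4 kcal/mol at ωB97M-V/def2-TZVP; the move, +9.9 kcal/mol. In its class 35 steps are computed alike, median move +9.1 kcal/mol; eight of ten of those steps lie between +6.4 kcal/mol and +10.0 kcal/mol: this step lies inside that span. Take what B3LYP-D3(BJ)/def2-SVP gives for the barrier of a next step computed alike, add the class's median, and the result estimates the ωB97M-V/def2-TZVP barrier within an allowance of 2.7 kcal/mol: the sum lay that near in eight of ten or more of the steps counted. With no median added, this step's two barriers, 7.5 kcal/mol and 17.4 kcal/mol, are 9.9 kcal/mol apart; once the median is added the distance is 0.8 kcal/mol (the sum: 16.6 kcal/mol): within the allowance. This step belongs to the 35 steps counted.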